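The forecaster could see the structures, the bonds that change, the level of theory and the medium, and it could see none of the calculation's numbers. Its whole case rested on the drawing. The step as drawn, with labels on the reacting atoms, is `Cl/C=C/[CH:3]=[CH:9]\[CH:4]=[C:1](\Cl)[CH3:6]>>Cl/C=C/[CH2:3]/[CH:9]=[CH:4]\[C:1](Cl)=[CH2:6]`. As drawn, from left to right, this step is a [1,5]-sigmatropic hydrogen shift.

The drawing can be read directly. The chain runs through C6, C1, C4, C9 and C3, with a chlorine on C1 and a chlorovinyl group on C3. H6 starts on the methyl carbon C6 and ends on C3. The bond H6-C6 breaks and H6-C3 forms. C6-C1 rises to a double bond, C4-C9 rises to a double bond, C1-C4 drops to a single bond and C9-C3 drops to a single bond.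

The forecaster pictured a cyclic transition state with H6 roughly midway between C6 and C3. The forecaster reasoned that the step would cost conjugation, since the chlorovinyl fragment on C3 would be cut off from the diene in the product. That cost should place H6 slightly closer to C3 than to C6. The forecaster judged the transition state central all the same. The forecaster reasoned that a hydrogen attached in part to two carbons at once would make the shift demanding. It thought that a compact diene and a loss of entropy would add to the free energy. It reasoned that a methyl hydrogen as the migrating group and the lost conjugation would push the same way. The forecaster inferred from all this one barrier and one length each for H6-C3 and H6-C6.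

Energies come next, and here barriers are counted from the reactant at its lowest located minimum; unless something else is named they are given in free energy (harmonic, 1 M), in the gas phase, at ωB97M-V/def2-TZVP//B3LYP-D3(BJ)/def2-SVP. For this shift the calculation gives a barrier of 42.6 kcal/mol in free energy (harmonic, 1 M) above the reactant at its lowest located minimum at ωB97M-V/def2-TZVP//B3LYP-D3(BJ)/def2-SVP in the gas phase. The blind forecast of 38.0 kcal/mol for the barrier in free energy (harmonic, 1 M) above the reactant at its lowest located minimum at ωB97M-V/def2-TZVP//B3LYP-D3(BJ)/def2-SVP in the gas phase came out 4.6 kcal/mol too low. Alongside it stands a reaction energy in free energy (harmonic, 1 M) between the separate, relaxed molecules of the two sides at ωB97M-V/def2-TZVP//B3LYP-D3(BJ)/def2-SVP in the gas phase that comes to 7.9 kcal/mol.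

The geometry of the moving hydrogen is the next question. On the departing side, the optimised structures have H6-C6 at 1.10 Å at the reactant end of the path and H6-C6 at 1.43 Å at the transition state. The forecast of 1.46 Å for H6-C6 came out 0.03 Å too long, which counts as a hit. On the receiving side, the computed path has H6-C3 at 1.10 Å at the product end of the path and H6-C3 at 1.45 Å at the transition state. The forecast of 1.40 Å for H6-C3 came out 0.05 Å too short, which counts as a hit. H6-C3 at the transition state, 1.45 Å, and H6-C6, 1.43 Å, are about the same.

What remains is the look of the transition state. For the bonding, by bond order is meant the Wiberg bond order in the IAO basis, by charge the IAO charge, at B3LYP-D3(BJ)/def2-SVP. The calculation assigns an H6-C6 bond order of 0.46 at the transition state and an H6-C3 bond order of 0.44. The chain shows a C6-C1 bond order of 1.41 and a C4-C9 bond order of 1.55. Its other two links show a C1-C4 bond order of 1.35 and a C9-C3 bond order of 1.28. Along the path the bonds change in one stage, and along the path H6-C6 and H6-C3 change together. In terms of progress, H6-C6 has made 52% of its change in bond order at the transition state, and H6-C3 has made 47% of its change in bond order. The two forming and breaking bonds have made 50% of their change in bond order on average. The blind forecast that the transition state would be central holds: the transition state is central.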